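At the reactant end of the path stand two species, `C=C[O-:3]` and `O=[C:2]1OCC[C:9]1=[CH2:7]`. One is an anion: O3 carries the negative charge and is attached to a vinyl group. The other is built on a five-membered ring that holds one oxygen atom. In it, C2 is a carbonyl carbon, bonded to the ring oxygen and to C9, and C9 carries the methylene carbon C7 through an exocyclic double bond. The reaction as drawn is `C=C[O-:3].O=[C:2]1OCC[C:9]1=[CH2:7]>>C=C[O:3][CH2:7][C:9]1=[C:2]([O-])OCC1`. The step drawn here, read from left to right, is a conjugate addition to an unsaturated carbonyl compound.

Read across the arrow, O3-C7 forms, and it joins the oxygen of the anion to the methylene end. C7-C9 drops to a single bond and C9-C2 rises to a double bond. The oxygen on C2 that is drawn double on the left is drawn singly bonded on the right, and it carries the negative charge there. On the right, C7 stands between O3 and C9 as a methylene group. The five-membered ring is kept on both sides, and both sides carry one negative charge.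

Two conventions apply from here on. The level is B3LYP-D3(BJ)/ma-def2-SVP (with p functions on hydrogen) in a conductor-like polarizable continuum model of dimethyl sulfoxide, the energies are given in electronic energy and a barrier is counted from the complex of the two partners, unless something else is named; the geometries were optimised in that medium too. Throughout, by bond order is meant the Wiberg bond order in the IAO basis. The path runs in one stage.

The pair to look at is O3 and C7, the atoms of the new bond. 2% into the stretch of the path in which the bonds change, the electronic energy at B3LYP-D3(BJ)/ma-def2-SVP (with p functions on hydrogen) in a conductor-like polarizable continuum model of dimethyl sulfoxide stands at 1.7 kcal/mol above the complex of the two partners; O3-C7 is 2.84 Å long (bond order 0.05).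

Where does the transition state lie? 79% of the stretch of the path in which the bonds change lies before the transition state.

How far has the bond change come at that transition state? Judged by how far the bond change has come at the transition state, 62% (under 40% early, over 60% late), the transition state is late; the per cent of the stretch says where it lies on the way, which is another measure.

At which stage of the stretch does O3-C7 reach half of its change? O3-C7 reaches half of its change at 73% of the stretch of the path in which the bonds change.

The same two atoms are the ones to look at again. 76% into the stretch of the path in which the bonds change, the electronic energy at B3LYP-D3(BJ)/ma-def2-SVP (with p functions on hydrogen) in a conductor-like polarizable continuum model of dimethyl sulfoxide stands at 8.3 kcal/mol above the complex of the two partners; O3-C7 is 1.86 Å long (bond order 0.46). At 76% of that stretch the path is not yet at its end: the energy there lies 2.9 kcal/mol above the minimum at the product end of the path. For the step as a whole, the calculation gives a reaction energy that comes to 5.4 kcal/mol in electronic energy between the minima at the two ends of the path at B3LYP-D3(BJ)/ma-def2-SVP (with p functions on hydrogen) in a conductor-like polarizable continuum model of dimethyl sulfoxide.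

How high is the barrier of this step? The step has a barrier of 8.3 kcal/mol in electronic energy above the complex of the two partners at B3LYP-D3(BJ)/ma-def2-SVP (with p functions on hydrogen) in a conductor-like polarizable continuum model of dimethyl sulfoxide. Beside it stands a barrier of 8.8 kcal/mol in electronic energy above the complex of the two partners at ωB97M-V/def2-TZVP//B3LYP-D3(BJ)/ma-def2-SVP (with p functions on hydrogen) in a conductor-like polarizable continuum model of dimethyl sulfoxide.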